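Student: In `CCC[C@H](C)[S@](C)=O`, how does the sulfinyl oxygen take a hydrogen from the neighbouring methyl group while the sulfur leaves?

Tutor: Let me turn that into one pointed question: when the molecule falls apart into an alkene and a sulfenic acid, where does each of the changing bonds stand at the top of the path?

Start from the labelled drawing, `CCC[C@H:2]([CH3:1])[S@:7](C)=[O:4]>>CCC[CH:2]=[CH2:1].C[S:7][OH:4]`. C2 carries four things: the propyl chain, the methyl carbon C1, a hydrogen, and the sulfur S7. S7 in turn carries a methyl group and the oxygen O4. H1 is one of the hydrogens on C1. Read across the arrow. H1-C1 breaks. H1-O4 forms. C2-S7 breaks. C1-C2 rises to a double bond, which gives the terminal alkene `[CH2:1]=[CH:2]CCC`, S7-O4 drops to a single bond, and the sulfur fragment departs as `CSO`. Everything happens within one molecule, with H1 passing from carbon to oxygen.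

What does the hydrogen do on its way? In the starting geometry the calculation has H1-C1 at 1.10 Å at the reactant end of the path and C2-S7 at 1.88 Å. The optimised saddle point shows H1-O4 at 1.27 Å and H1-C1 at 1.34 Å and C2-S7 at 2.47 Å at the transition state. Is the handover of H1 one motion or two? Here along the path H1-C1 and H1-O4 change together.

How far has each bond come? A word on definitions: the bond orders are of Wiberg's kind, in the IAO basis and the charges are IAO charges, at B3LYP-D3(BJ)/def2-SVP. By that measure, H1-O4 stands at 50% of its change in bond order at the transition state, and H1-C1 stands at 52% of its change in bond order. For the bond to sulfur, C2-S7 stands at 55% of its change in bond order. As to the spread among them, H1-O4, H1-C1 and C2-S7 are about equally far along at the transition state, and the saddle point is central. The carbon pair has a bond order of 1.38 for C1-C2 at the transition state.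

Which atoms move when the system crosses the top? The vibration there has a single imaginary frequency of 1155i cm-1. Within it, H1-O4 makes up 51% of the stretching of the three forming and breaking bonds in the imaginary mode, and H1-C1 makes up 48% of the stretching of the three forming and breaking bonds in the imaginary mode.

Does charge move along with the hydrogen? Look at the sulfinyl group. The sulfur goes from S7 with a charge of 1.02 e at the reactant end of the path to S7 with a charge of 0.60 e at the transition state. The oxygen goes from O4 with a charge of -0.88 e at the reactant end of the path to O4 with a charge of -0.69 e at the transition state.

Now the energies, and the convention comes with them: what follows is electronic energy at ωB97M-V/def2-TZVP on geometries from B3LYP-D3(BJ)/def2-SVP in the gas phase wherever nothing else is named, with each barrier counted from the reactant at its lowest located minimum. How high is the climb? The computed answer is a barrier of 35.3 kcal/mol in electronic energy above the reactant at its lowest located minimum at ωB97M-V/def2-TZVP//B3LYP-D3(BJ)/def2-SVP in the gas phase. And where does the step end, once alkene and sulfenic acid have parted? The two products lie at a reaction energy of 19.8 kcal/mol in electronic energy between the separate, relaxed molecules of the two sides at ωB97M-V/def2-TZVP//B3LYP-D3(BJ)/def2-SVP in the gas phase.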